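`[Au+:5]<-1(<-[P:1](C)(C)c2ccccc2)<-[C:7](C)#[C:6]1c1c([NH2:4])c(ccc1)-c1cn(C[C@H]2O[C@H]([C@@H]([C@@H](O)[C@H]2O)O)OC)n[n:3]1`

A: P1 and the alkyne C6-C7 sit next to Au5, and C7 bears a methyl group: `[Au+:5]<-1(<-[P:1](C)(C)c2ccccc2)<-[C:7](C)#[C:6]1c1c([NH2:4])c(ccc1)-c1cn(C[C@H]2O[C@H]([C@@H]([C@@H](O)[C@H]2O)O)OC)n[n:3]1>>[Au:5]([C:6]1c2cccc(-c3[n:3]nn(C[C@@H]4[C@H](O)[C@@H]([C@@H](O)[C@@H](O4)OC)O)c3)c2[NH2+:4][C:7]=1C)<-[P:1](c1ccccc1)(C)C`

B: In the starting complex Au5 carries dimethylphenylphosphine.

A: OrbMol v2 (a neural network potential) provided both geometries and energies.

B: What hangs on C6?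

A: A benzene ring. The ring carbon beside that bond carries the amine N4, with H4 on it, and the following ring carbon carries a triazole. N3 belongs to that triazole, and another triazole nitrogen holds a methylene group leading to a methyl glycoside sugar with its hydroxyl groups.

B: The system holds one positive charge in all, and the counterion was left out.

A: What happens here is the closure of a five-membered ring by a neighbouring heteroatom on a gold-bound alkyne.

B: By the drawing, C7-N4 forms while Au5-C7 breaks. In the end drawing Au5 stays on C6, and N4 still carries H4 inside the new ring.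

A: How far has N4 travelled by the saddle point?

B: C7-N4 is 2.34 Å at the transition state and 1.50 Å in the second minimum.

A: And how far has Au5 let go of C7?

B: At the transition state Au5-C7 reads 2.68 Å; it is 2.29 Å in the first minimum and 3.06 Å in the second minimum. Au5-C6 is 2.32 Å in the first minimum, 2.11 Å in the transition state and 2.06 Å in the second minimum.

A: Does the alkyne stretch early or late, and how does Au5 tilt away from C7?

B: At the saddle point C6-C7 stands at 1.26 Å; it is 1.23 Å in the first minimum and 1.34 Å in the second minimum. The angle Au5-C6-C7 goes from 73° in the first minimum to 103° in the transition structure and to 127° in the second minimum.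

A: What does the line through P1, Au5 and C6 do?

B: The angle P1-Au5-C6 moves from 176° at the saddle point to 179° in the second minimum.

A: Does H4 stay near N3 of the triazole?

B: H4···N3 is 2.0 Å in the first minimum, 2.0 Å at the saddle point and 2.4 Å in the second minimum.

A: And the energies?

B: OrbMol v2 aims to copy ωB97M-V/def2-TZVPD, and a small network trained at this level on like steps corrected the electronic energies.

A: The electronic energies hold no zero-point energy.

B: The zero is the starting minimum, in gas-phase electronic energy.

A: The step takes a climb of 15.9 kcal/mol to the saddle point.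

B: A single initial conformer underlies the barrier.

A: The second minimum sits 12.4 kcal/mol below the first.

B: Behind it stands a return barrier of 28.3 kcal/mol.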